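Let us put the bonds that change on the board, with the drawing beside them: `C[CH2:6][NH:8][C:9](=O)[CH3:3]>>C[CH3:6].O=[C:9]=[N:8][CH3:3]`. As drawn, a secondary amide with an ethyl group on nitrogen and a methyl group on the carbonyl carbon goes to ethane and methyl isocyanate. C6-H8 forms and N8-C3 forms, while N8-H8 breaks, C9-C3 breaks and C6-N8 breaks. For the far side of the step, at the product end of the path the product molecules lie side by side in one complex.

Bond by bond, the Wiberg order (IAO basis, at B3LYP-D3(BJ)/def2-SVP) at the reactant end of the path, then at the transition state, then at the product end: C6-H8 0.00, 0.64, 0.96; N8-C3 0.01, 0.20, 1.01; N8-H8 0.91, 0.30, 0.00; C9-C3 0.98, 0.74, 0.01; C6-N8 0.99, 0.24, 0.00; N8-C9 1.22, 1.53, 2.02. We look at the link from the ethyl methylene carbon to the amide nitrogen, and at the one that joins the migrating methyl carbon to that same nitrogen: among the bonds that form or break the one furthest along at the transition state is C6-N8, which breaks, at 76% of its change in bond order; the one least far along is N8-C3, which forms, at 19%. Over the bonds that form or break (C6-H8, N8-C3, N8-H8, C9-C3 and C6-N8), and not over those that only change their order, the synchronicity at the transition state comes to 0.71; at 1 all of them would have gone through the same share of their change in bond order.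

Atom by atom, the IAO charge, at B3LYP-D3(BJ)/def2-SVP, in e at the reactant end of the path, the transition state, the product end: H8 0.25, 0.16, 0.12; N8 -0.33, -0.29, -0.30; C3 -0.44, -0.37, -0.26; C9 0.42, 0.41, 0.49; C6 -0.13, -0.28, -0.37. C6 is the methylene carbon of the ethyl group, bonded to a methyl carbon and to the amide nitrogen in the drawing, and it picks up the hydrogen that sat on nitrogen; in the calculation, among the named atoms C6 has become more negative by 0.15 e on the way to the transition state, more than any other. About half of the shift in charge on the named atoms is done by the transition state. Reactant end of the path, transition state, product end: in that order, the sum of the Wiberg orders of the changing bonds that end at one atom: C6 (C6-H8 and C6-N8): 0.99, 0.88, 0.96, the transition state's neither the lowest nor the highest of the three by as much as 0.10.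

For the amide to pass through this transition state, with its ethyl group leaving as ethane and its methyl group going over to nitrogen, we find a 94.3 kcal/mol barrier in electronic energy above the minimum at the reactant end of the path at ωB97M-V/def2-TZVP//B3LYP-D3(BJ)/def2-SVP in the gas phase.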